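Looking at `C[N:3]([C:7](c1cccc([N+](=O)[O-])c1)=[O:1])[SiH:9](C)C>>C/[N:3]=[C:7](\c1cccc([N+](=O)[O-])c1)[O:1][SiH:9](C)C`, the forecaster pictured the silicon atom swinging across the short edge of the amide unit. The step drawn here, read from left to right, is a 1,3-shift of a silyl group from nitrogen to oxygen.

The drawing gives the parts. Si9 carries a hydrogen and two methyl groups. N3 carries a methyl group and is joined to C7, and C7 carries the aryl ring with its nitro group in the meta position. Si9-N3 breaks and Si9-O1 forms; N3-C7 rises to a double bond and C7-O1 drops to a single bond.

The forecaster reasoned that the small groups on silicon would leave the approach of oxygen open. It thought that a hydrogen in place of a third methyl group would ease the migration a little. The forecaster reasoned that the methyl group on N3 would keep the nitrogen-silicon bond strong and raise the cost of loosening it. The forecaster argued that the nitro-bearing ring would make O1 a poorer donor to silicon and push the barrier up. The closed ring that silicon would have to pass through was expected to cost energy at silicon and at carbon. The forecaster weighed these costs and guessed a barrier from them.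

The forecaster reasoned that silicon could expand its coordination and would sit roughly between N3 and O1 at the transition state. Both partial bonds should be stretched there, and both should remain substantial. The forecaster assumed that the two ends of the shift were comparable. The overall energy change was expected to be close to neutral. A roughly symmetric transition state should follow, in a central position. Si9-N3 was expected to be stretched from its normal length, and Si9-O1 should be stretched by a similar amount beyond its final value.

Now for the calculation, beginning with the saddle point itself. It carries a single imaginary frequency of 180i cm-1, and the path runs in one stage. The motion in that mode involves both bonds around silicon. Of the stretching of the two forming and breaking bonds in the imaginary mode, Si9-O1 makes up 62%, and of the stretching of the two forming and breaking bonds in the imaginary mode, Si9-N3 makes up 38%.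

The bond that has to break starts with Si9-N3 measuring 1.81 Å at the reactant end of the path. The calculation then has Si9-N3 measuring 2.02 Å at the transition state; the forecast of 2.05 Å for Si9-N3 was 0.03 Å too long, which counts as a hit.

The bond that has to form ends with Si9-O1 measuring 1.72 Å at the product end of the path. On the way there, the optimised structure shows Si9-O1 measuring 2.00 Å at the transition state. The forecast of 1.95 Å for Si9-O1 was 0.05 Å too short, which counts as a hit.

Lengths are one measure, and electrons are another. By bond order is meant the Wiberg bond order in the IAO basis, by charge the IAO charge, at B3LYP-D3(BJ)/def2-SVP. The path begins with Si9 with a charge of 1.05 e at the reactant end of the path and reaches Si9 with a charge of 1.08 e at the transition state. For the nitrogen, the pair is N3 with a charge of -0.43 e at the reactant end of the path and N3 with a charge of -0.35 e at the transition state. For the oxygen, the pair is O1 with a charge of -0.49 e at the reactant end of the path and O1 with a charge of -0.53 e at the transition state.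

Around silicon, the two partial bonds come to a bond order of 0.40 for Si9-O1 and a bond order of 0.47 for Si9-N3. The amide unit carries a bond order of 1.50 for N3-C7 and a bond order of 1.31 for C7-O1.

How far has each bond around silicon come? Si9-O1 stands at 54% of its change in bond order, and Si9-N3 stands at 40% of its change in bond order. On average the two forming and breaking bonds stand at 47% of their change in bond order. On the overall look of the saddle, the blind forecast that the transition state would be central holds: this is a central transition state.

That leaves the energies. Unless something else is named, an energy here is an electronic energy at ωB97M-V/def2-TZVP on geometries from B3LYP-D3(BJ)/def2-SVP in the gas phase, and a barrier is counted from the reactant at its lowest located minimum. For the step as a whole, the calculation gives a reaction energy in electronic energy between the separate, relaxed molecules of the two sides at ωB97M-V/def2-TZVP//B3LYP-D3(BJ)/def2-SVP in the gas phase that comes to 2.0 kcal/mol.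

The surroundings are the next check on the climb. Going from the gas phase to the SMD (solvation model based on density) continuum model of acetonitrile at B3LYP-D3(BJ)/def2-SVP, in electronic energy, moves the barrier, counted from the reactant at its lowest located minimum, by 0.3 kcal/mol, which counts as about the same. Going from the gas phase to the SMD (solvation model based on density) continuum model of toluene at B3LYP-D3(BJ)/def2-SVP, in electronic energy, moves the barrier, counted from the reactant at its lowest located minimum, by 0.2 kcal/mol, which counts as about the same.

Now the height of the climb itself. On the geometries optimised at B3LYP-D3(BJ)/def2-SVP, the saddle point's and those of the minima on both sides, the barrier in electronic energy above the reactant at its lowest located minimum in the gas phase comes to 14.9 kcal/mol at B3LYP-D3(BJ)/def2-SVP, 13.2 kcal/mol at B3LYP/6-31G(d), 14.0 kcal/mol at B3LYP-D3(BJ)/6-31G(d), 14.8 kcal/mol at M06-2X/def2-TZVP and 13.4 kcal/mol at ωB97M-V/def2-TZVP. The blind forecast of 27.0 kcal/mol for the barrier in electronic energy above the reactant at its lowest located minimum at ωB97M-V/def2-TZVP//B3LYP-D3(BJ)/def2-SVP in the gas phase was 13.6 kcal/mol too high.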